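`[H]/N=[C:3](/C)[N:6](C)[CH2:5]CO`

The bonds of this step change in a ring of four reacting atoms at the saddle point, C3, N6, C5 and H5, and the step as drawn is `[H]/N=[C:3](/C)[N:6](C)[CH2:5]CO>>C/[N:6]=[CH:5]/CO.[H]/N=[CH:3]\C`. The steps classed with this one are steps that start from one molecule, taken from two public data sets and computed anew; they share one pattern of bonds with it: a carbon-hydrogen bond forms, a carbon-hydrogen bond breaks, a carbon-nitrogen bond breaks and a carbon-nitrogen single bond becomes a double bond. For the class it counts which bonds change and which of them share an atom, nothing else in the molecule; no member has more than 10 non-hydrogen atoms. Notes for later, starting with the reactant: it is an open-chain amidine, neutral as drawn. C3 carries a methyl group, a double bond to an imine nitrogen that bears one hydrogen, and a single bond to N6. N6 has no hydrogen of its own; its three neighbours are C3, a methyl group and C5. C5 is a methylene carbon with H5, a second hydrogen and a hydroxymethyl group. C3 and C5 are both bonded to N6 and have no bond to each other, so H5 crosses between two carbons that are one atom apart. C5-H5 breaks and C3-H5 forms. N6-C3 breaks as well, and that cuts the one molecule into two neutral ones. C5-N6 rises to a double bond. What is new in the products: C5 now bears one hydrogen, the hydroxymethyl group and the double bond to N6, whose other neighbour is its methyl group, and that makes the first imine. C3 now bears the former H5, its methyl group and the double bond to its imine nitrogen, and that makes the second imine. B3LYP-D3(BJ)/def2-SVP for energies, geometries and harmonic frequencies alike, an ideal gas at 298.15 K and 1 atm; in this class one molecule passes through the saddle point, and barriers count from the minimum at the reactant end of the path. A Gibbs free energy of activation adds to the electronic barrier the changes in zero-point energy, thermal enthalpy and, times minus the temperature, entropy. In electronic energy the barrier is 95.5 kcal/mol, in free energy 90.1 kcal/mol: this step's correction comes to -5.4 kcal/mol. Among 83 steps of this class the correction runs from -5.1 kcal/mol to -2.4 kcal/mol in four cases of five, with -3.5 kcal/mol as its median; the step told here lies under that range. An estimate for a further step of the class: its electronic barrier with 3.5 kcal/mol taken off, give or take 1.6 kcal/mol; at least four counted steps in five bear that out. The rule's answer for this step is 92.0 kcal/mol, the calculated barrier 90.1 kcal/mol; they part by 1.9 kcal/mol: outside the margin.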